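How do I read this step from its structures, and what can I say about its barrier?

Take the drawing: `CC[N+:6]([CH-:5][CH:7]=[CH2:9])=[CH2:3]>>CC[N:6]1[CH:5]=[CH:7][CH2:9][CH2:3]1`. The step drawn here, read from left to right, is a 1,5-electrocyclisation of a C-vinyl azomethine ylide.

Start with what sits at the reacting atoms. C3 is a methylene end, joined by a double bond to N6. N6 bears an ethyl group, a formal positive charge and a single bond to C5. C5 has one hydrogen and a formal negative charge. C5 is bonded to C7, which has one hydrogen and a double bond to C9, another methylene end. The one new bond is C3-C9, and it closes a five-membered ring of N6, C5, C7, C9 and C3. N6-C3 drops to a single bond, C7-C9 drops to a single bond, and C5-C7 rises to a double bond. In the product, N6 and C5 carry no formal charge.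

The structures are the gas-phase ones throughout, and a solvent model is laid on them in single-point calculations; a barrier is counted from the reactant at its lowest located minimum; all barriers rest on electronic energies from B3LYP-D3(BJ)/def2-SVP. The barrier of this step is 12.4 kcal/mol in a conductor-like polarizable continuum model of acetonitrile, 11.9 kcal/mol in the SMD (solvation model based on density) continuum model of acetonitrile, a shift of -0.5 kcal/mol with the change of model. Across the 169 steps counted in this class, the barrier shifts by a median of -0.5 kcal/mol, in eight of ten steps by -0.6 kcal/mol to -0.3 kcal/mol; this step belongs to those counted and lies within that span. For a further step that belongs to this class, the class's rule gives that step's barrier in the SMD model of acetonitrile as the one in the conductor-like model of acetonitrile less 0.5 kcal/mol; the margin on that is 0.2 kcal/mol, the span's greatest distance from the median; the margin takes up the spread of the shift: how near a continuum model comes to a real solvent is another matter. For the step at hand, 12.4 kcal/mol less 0.5 kcal/mol gives 11.9 kcal/mol, the very value computed in the SMD model of acetonitrile, to the tenth; the barrier in the conductor-like model of acetonitrile, left as it is, lies 0.5 kcal/mol from the value computed in the SMD model of acetonitrile.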